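Look at the groups around the reacting atoms as drawn in `CCOc1ccc[c:1]([O:8][C:4](SC)=[S:9])c1>>CCOc1ccc[c:1]([S:9][C:4](SC)=[O:8])c1`. As drawn, from left to right, this step is a 1,3 shift of an aryl group from oxygen to sulfur in O-aryl thiono compounds.

What does the reactant hold? It is a benzene ring with two substituents: an ethoxy group on one ring carbon and the oxygen O8 on C1. One ring carbon lies between C1 and the ethoxy carbon, and both ring neighbours of C1 carry hydrogen. O8 links C1 to C4. C4 is a thiocarbonyl carbon: it bears S9 through a double bond and, through a single bond, a sulfur that carries a methyl group. S9 is bonded to C4 alone.

Which bonds change? C1-O8 breaks and C1-S9 forms. O8-C4 rises to a double bond, and C4-S9 drops to a single bond. What is new in the product? C1 now bears S9, S9 links the ring to C4, and C4 is a carbonyl carbon with O8 as its oxygen.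

The geometries come from B3LYP-D3(BJ)/def2-SVP; the barriers, electronic energies in the gas phase, count from the reactant at its lowest located minimum. This step's barrier reads 41.2 kcal/mol at B3LYP/def2-SVP and 41.5 kcal/mol at B3LYP-D3(BJ)/def2-SVP, a move by +0.3 kcal/mol. The moves of 253 steps computed alike in its class have the median -0.2 kcal/mol; eight of ten moves range from -0.5 kcal/mol to +0.3 kcal/mol: this step lies at the upper edge of that span. Little comes from the class's median move, -0.2 kcal/mol, so look to the allowance; take the barrier at B3LYP/def2-SVP of a next step computed alike and add the median of its class; the barrier at B3LYP-D3(BJ)/def2-SVP should lie within 0.5 kcal/mol of that: of the steps counted, eight of ten or more bear that out. 0.3 kcal/mol is this step's miss with nothing added, 0.5 kcal/mol its miss with the median added (41.2 kcal/mol gives 41.0 kcal/mol, against 41.5 kcal/mol at B3LYP-D3(BJ)/def2-SVP); the second is within the allowance; on this step the median added makes the miss larger, not smaller. This step is itself among the 253 steps counted.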